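Let us begin with the bonds that have to be made and broken, and you read them off the labelled reaction `FC(F)(F)[C:4]#[N+:6][S-:8].FC(F)(F)/[N:3]=[CH:9]/c1ccccc1>>FC(F)(F)[C:4]1=[N:6][S:8][C@H:9](c2ccccc2)[N:3]1C(F)(F)F`. Two bonds have to be made: C4-N3 forms and S8-C9 forms. What has to break? As drawn, no bond goes away; C4-N6 drops to a double bond and N3-C9 drops to a single bond. Where do those changes leave you? Look at the product, `FC(F)(F)[C:4]1=[N:6][S:8][C@H:9](c2ccccc2)[N:3]1C(F)(F)F`, and you find a five-membered ring of two carbons, two nitrogens and one sulfur. Walk round it by the labels: C4 is bonded to N6, N6 to S8, S8 to C9, C9 to N3, and N3 back to C4. In the product, C4 carries the varied group and a double bond to N6, C9 carries the hydrogen and the phenyl ring, and the trifluoromethyl group stays on N3. All of this belongs to one reaction step.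

Now the reactants. Take `FC(F)(F)/[N:3]=[CH:9]/c1ccccc1` to begin with, and notice that it stays the same in all four members. N3 carries a trifluoromethyl group, C9 carries a hydrogen and a phenyl ring, and a double bond joins N3 to C9. The other reactant is the one that changes. You have it in four forms: `FC(F)(F)[C:4]#[N+:6][S-:8]`, `FC(F)[C:4]#[N+:6][S-:8]`, `N#CC[C:4]#[N+:6][S-:8]` and `C[C:4]#[N+:6][S-:8]`. In each of them, C4 is joined to N6 by a triple bond, N6 is joined to S8, N6 carries a formal plus charge and S8 a formal minus charge. The product carries neither charge.

What differs from member to member? Only the group on C4, and you can name the four in the order of those drawings: trifluoromethyl, difluoromethyl, cyanomethyl and methyl. Notice that the name trifluoromethyl comes up twice: the group on N3 is there in all four members, the one on C4 in the trifluoromethyl member alone. Where does the varied group sit relative to the reacting atoms? It is bonded directly to C4, the atom that takes up the new bond to N3, and it stays on C4 in the product. S8 lies at the other end of the chain of C4, N6 and S8. C9 and N3 carry the same groups throughout.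

Now group the members as drawn. In the trifluoromethyl and difluoromethyl members, the carbon on C4 bears fluorine. That carbon has three fluorines in the trifluoromethyl member, and two fluorines and a hydrogen in the difluoromethyl member. In the cyanomethyl and methyl members that carbon bears no fluorine: the cyanomethyl group has two hydrogens and a cyano group, the methyl group three hydrogens.

That leaves two open questions. How high is the barrier for each member? And which other quantity changes from member to member along with it?

Take the height. Energies are given in electronic energy at ωB97M-V/def2-TZVP//B3LYP-D3(BJ)/def2-SVP in the gas phase, unless something else is named, and a barrier is counted from the separated molecules. Across the series the calculation lines up the members, in rising order of the barrier in electronic energy above the separated molecules at ωB97M-V/def2-TZVP//B3LYP-D3(BJ)/def2-SVP in the gas phase: the cyanomethyl member, 0.5 kcal/mol; the difluoromethyl member, 2.1 kcal/mol, and the trifluoromethyl member, 2.4 kcal/mol, about the same; the methyl member, 3.6 kcal/mol. Those values spread over a range of 3.1 kcal/mol between the lowest and the highest value of the barrier in electronic energy above the separated molecules at ωB97M-V/def2-TZVP//B3LYP-D3(BJ)/def2-SVP in the gas phase in the series.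

Now the other quantities, one at a time. Begin with the reaction energy. In rising order of the reaction energy in electronic energy between the separate, relaxed molecules of the two sides at ωB97M-V/def2-TZVP//B3LYP-D3(BJ)/def2-SVP in the gas phase: the cyanomethyl member, -46.6 kcal/mol, and the trifluoromethyl member, -46.3 kcal/mol, and the difluoromethyl member, -45.8 kcal/mol, about the same; the methyl member, -41.2 kcal/mol.

Next, look at the new bond at the sulfur end of the chain. In rising order of the length of S8-C9 at the transition state: the methyl member, 2.61 Å; the cyanomethyl member, 2.73 Å; the difluoromethyl member, 2.79 Å; the trifluoromethyl member, 2.87 Å. Does that distance go along with the barrier here? Among the four members, in three of the five pairs that differ in both, the lower barrier in electronic energy above the separated molecules at ωB97M-V/def2-TZVP//B3LYP-D3(BJ)/def2-SVP in the gas phase goes with the longer S8-C9 distance at the transition state, in the other two with the shorter: the two do not go one way together. For the next question, the bond orders are of Wiberg's kind, in the IAO basis, at B3LYP-D3(BJ)/def2-SVP.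

How evenly do C4-N3 and S8-C9 change in each member? In rising order of the synchronicity at the transition state: the trifluoromethyl member, 0.83; the difluoromethyl member, 0.89; the methyl member, 0.95, and the cyanomethyl member, 0.96, about the same. Take the cyanomethyl member on its own for a moment: C4-N3 and S8-C9 are about equally far along at the transition state of the cyanomethyl member.

Where on the path do the transition states stand? The transition state is early in all four members. How far have the forming bonds come in numbers? Member by member, on average the two forming bonds stand at 25% of their change in bond order at the transition state of the trifluoromethyl member, and on average the two forming bonds stand at 28% of their change in bond order at the transition state of the difluoromethyl member. Beside those two, on average the two forming bonds stand at 29% of their change in bond order at the transition state of the cyanomethyl member, and on average the two forming bonds stand at 33% of their change in bond order at the transition state of the methyl member.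

And what of the bond at C4? The optimised structures have C4-N3 measuring 2.04 Å at the transition state of the trifluoromethyl member and C4-N3 measuring 2.03 Å at the transition state of the difluoromethyl member, and in the remaining pair you find C4-N3 measuring 2.06 Å at the transition state of the cyanomethyl member and C4-N3 measuring 2.06 Å at the transition state of the methyl member.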